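In `C[C@:6]1(CC#N)[CH:7]=[CH:9][O:4]1>>C/[C:6](CC#N)=[CH:7]/[CH:9]=[O:4]`, C6 carries a methyl group and a cyanomethyl group, and its two remaining bonds run into a four-membered ring, to O4 and to C7. C6 is thus a quaternary carbon with four different neighbours, and the drawing gives it a defined configuration. C7 and C9 each carry one hydrogen and share the carbon-carbon double bond of the ring. O4 closes the ring as an ether oxygen between C9 and C6. The cyano group stands outside the ring, one methylene away from C6.

Which bonds change on the way to the product? O4-C6 breaks, and the ring opens. At the other side of the oxygen, O4-C9 rises to a double bond, and O4 becomes a carbonyl oxygen. Along the carbon chain, C9-C7 drops to a single bond and C7-C6 rises to a double bond. The methyl and cyanomethyl groups take no part in these changes as drawn: their bonds are the same on both sides.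

Does any hydrogen change its place? None does: C7 and C9 each keep their one hydrogen on both sides of the arrow.

What does the product look like? Read from C6, `C/[C:6](=[CH:7]/[CH:9]=[O:4])CC#N` is an open chain. C6 keeps the methyl and cyanomethyl groups and stands at one end of a carbon-carbon double bond, and C7 links that double bond to the aldehyde carbon C9. C6 now has three neighbours, and the drawing gives the double bond a defined geometry. The step has one reactant and one product, so it is an isomerisation.

How high is the saddle point between the ring and the open chain?

No structure was relaxed in a solvent: each number there rests on single points at the gas-phase geometries and is set against the gas phase; energies are electronic, at B3LYP-D3(BJ)/def2-SVP, the barrier counted from the minimum at the reactant end of the path; 0.5 kcal/mol or less counts as about the same. The calculation gives this ring opening a barrier of 25.8 kcal/mol in the gas phase.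

For acetonitrile, the conductor-like model lowers the barrier by 1.3 kcal/mol; SMD lowers it by 1.1 kcal/mol. For toluene, the conductor-like model lowers the barrier by 0.7 kcal/mol; SMD lowers it by 0.5 kcal/mol: the second counts as about the same as in the gas phase. Of the two solvents in the conductor-like model, acetonitrile gives the lower barrier, by 0.6 kcal/mol.

The charges are IAO charges. The labelled atoms are O4, C6, C7 and C9, the ring atoms of the reactant as drawn, and at them O4-C6 breaks, O4-C9 rises to a double bond, C7-C6 rises to a double bond and C9-C7 drops to a single bond. The labelled atoms bear 0.22 e more charge, whatever its sign, at the transition state than at the reactant end of the path. Of every 100 steps computed alike whose labelled atoms bear over 0.10 e more charge, signs aside, at the transition state, acetonitrile in the conductor-like model lowers the barrier in 64, leaves it about the same in 20 and raises it in 16: this step is one of the 64 with the lower barrier; in SMD acetonitrile lowers this step's barrier.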